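How high is the barrier of `C=[C:9]1[O:3][C:4](=O)[C@:1]1(C)c1cccnc1>>C=[C:9]=[O:3].C[C:1](c1cccnc1)=[C:4]=O`, and what does its transition state look like? The forecaster reasoned that the groups on C1 would decide which ring bond would yield first. As drawn, from left to right, this step is a [2+2] cycloreversion of a 4-alkylidene beta-lactone to two ketenes. The lactone ring as drawn has four atoms. C1 carries a methyl group and a pyridyl ring, C9 carries the exocyclic methylene group, and C4 is the carbonyl carbon bonded to O3. Breaking C1-C9 and C4-O3 leaves C9 and O3 in the small ketene, and C1 and C4 in the ketene that keeps the methyl group and the pyridyl ring. In the drawn products C1-C4 rises to a double bond, and O3-C9 rises to a double bond.

The forecaster argued that stretching C1-C9 would build a tertiary, benzylic-type center stabilized by those two groups. The same groups should end up conjugated with the cumulene of the larger ketene. The forecaster assumed that C4-O3 would keep some ester-like character until C1-C9 had gone a good way. From this one would expect C1-C9 to be long at the transition state and C4-O3 to be only moderately stretched. The forecaster judged that splitting the ring into two cumulenes would be uphill. The forecaster reasoned that the loss of two sigma bonds would be only partly paid back by the two new pi bonds. The aryl and methyl groups should lower the cost, but the step should stay markedly uphill. The transition state should be late, close to the separating ketenes. The forecaster inferred its barrier from that balance.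

What do the breaking bonds do in the calculation? The computed path runs from C1-C9 at 1.53 Å at the reactant end of the path to C1-C9 at 1.77 Å at the transition state. The forecast of 2.25 Å for C1-C9 came out 0.48 Å too long. The acyl carbon-oxygen bond goes from C4-O3 at 1.39 Å at the reactant end of the path to C4-O3 at 2.33 Å at the transition state. The forecast of 1.85 Å for C4-O3 came out 0.48 Å too short.

By bond order is meant the Wiberg bond order in the IAO basis, by charge the IAO charge. How far has each breaking bond come at the transition state? The optimised structure has C1-C9 with a bond order of 0.58 at the transition state and C4-O3 with a bond order of 0.15. Beside them stand C1-C4 with a bond order of 1.18 and O3-C9 with a bond order of 1.48. C1-C9 has made 39% of its change in bond order, and C4-O3 has made 85% of its change in bond order. On average the two breaking bonds stand at 62% of their change in bond order. The blind forecast that the transition state would be late holds: the transition state is late. The path has a single stage.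

Now the energies. The level is B3LYP-D3(BJ)/def2-SVP in the gas phase and the energies are given in electronic energy, unless something else is named; a barrier is counted from the minimum at the reactant end of the path. For the split into the two ketenes the calculation returns a reaction energy in electronic energy between the minima at the two ends of the path at B3LYP-D3(BJ)/def2-SVP in the gas phase that comes to 19.7 kcal/mol. The climb to the transition state is a 46.4 kcal/mol barrier in electronic energy above the minimum at the reactant end of the path at B3LYP-D3(BJ)/def2-SVP in the gas phase. The blind forecast of 42.0 kcal/mol for the barrier in electronic energy above the minimum at the reactant end of the path at B3LYP-D3(BJ)/def2-SVP in the gas phase came out 4.4 kcal/mol too low.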